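The bonds to be made in `C/[N:3]=[N+:1](\C)[N-:2]C(=O)C(F)(F)F.N#CC[CH:9]=[CH2:7]>>C[N:3]1[N:1](C)[N:2](C(=O)C(F)(F)F)[CH2:7][C@H:9]1CC#N` are N3-C9 and N2-C7. Two bonds form, and none is drawn as breaking. N3-N1 drops to a single bond, and C9-C7 drops to a single bond. N1-N2 is drawn single on both sides of the arrow. As drawn, from left to right, this step is a 1,3-dipolar cycloaddition of an azimine to an alkene. The azimine is `C/[N:3]=[N+:1](\C)[N-:2]C(=O)C(F)(F)F`, a chain of three nitrogen atoms. N3 stands at one end of that chain, carries a methyl group and is joined by a double bond to N1. N1, the middle atom, carries a second methyl group and the formal positive charge. N2, at the other end, carries the formal negative charge and a trifluoroacetyl group: the carbonyl carbon sits directly on N2, and the trifluoromethyl group sits on that carbonyl carbon. The alkene is `[CH2:7]=[CH:9]CC#N`, and the two ends of its double bond differ. C7 is a methylene end with two hydrogens and no other group. C9 bears one hydrogen and a cyanomethyl group, whose methylene carbon links C9 to the cyano group. The cyano group therefore stands one carbon away from C9, and its own bonds stay as drawn. The product fixes the pairing of the ends: N3, the end with the methyl group, is bonded to C9, the alkene carbon with the substituent; N2, the end with the trifluoroacetyl group, is bonded to C7, the methylene end. In the product `C[N:3]1[C@H:9](CC#N)[CH2:7][N:2](C(=O)C(F)(F)F)[N:1]1C` a ring runs through N3, N1, N2, C7 and C9 and back to N3. Its three nitrogen atoms stand in a row, with a methyl group on N3, a methyl group on N1 and the trifluoroacetyl group on N2. C7 is a ring methylene, and C9 is a ring carbon with its hydrogen and its cyanomethyl group, drawn as a stereocentre of one configuration. The product carries no formal charge on any atom. At the saddle point the reacting atoms form a ring of five atoms, and the shape is exo. From that point the path was followed down to both ends. Counted from the complex of the two partners, the energies are electronic, at B3LYP-D3(BJ)/def2-SVP in the gas phase; how far a bond has come is measured by the share made of its change in Wiberg bond order from end to end of the path. This step's barrier is 12.4 kcal/mol and its reaction energy -31.9 kcal/mol. The saddle point has N3-C9 at 2.13 Å (bond order 0.40) and N2-C7 at 2.09 Å (bond order 0.38). There the two forming bonds have come 39% of their way on the mean; in its class, 45 steps computed alike, the median is 39% and eight of ten lie between 35% and 41%: this step lies inside that span. Up to a reaction energy of -26.9 kcal/mol, their median, these steps make up the more downhill half, with saddle points at a median of 38%; the other half at 40%: in this class the bonds have come less far at the saddle points of the more downhill steps; this step is of the more downhill half. Its class beside two others computed alike, in the order of their median reaction energies; each gives that median and the median of how far the bonds have come at the saddle points: 123 steps of the kind a 1,3-dipolar cycloaddition of an azomethine ylide to an alkyne: -67.2 kcal/mol, 21%; this step's own class, 45 steps: -26.9 kcal/mol, 39%; 67 steps of the kind a [1,7]-sigmatropic hydrogen shift: -3.7 kcal/mol, 49%. Within 4 points of the median of this step's class: there lie eight of ten or more of its steps, and so much a next step of the class has to allow for; less far the more downhill that next step is.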